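`C=CC[N+:8](=[CH2:6])[O-:9].C[C:4](C)=[CH2:7]`

An allyl group sits on N8 and two methyl groups sit on C4 in the reaction `C=CC[N+:8](=[CH2:6])[O-:9].C[C:4](C)=[CH2:7]>>C=CC[N:8]1[CH2:6][CH2:7][C:4](C)(C)[O:9]1`. The step drawn here, read from left to right, is a 1,3-dipolar cycloaddition of a nitrone to an alkene. In the nitrone `C=CC[N+:8](=[CH2:6])[O-:9]`, N8 links the methylene carbon C6 and the oxygen O9: it is doubly bonded to C6 and singly bonded to O9. N8 bears the formal positive charge and O9 the formal negative charge. C6 carries two hydrogens and no other substituent. The allyl group is attached to N8 through its own methylene carbon, and its carbon-carbon double bond stands outside the list of bonds that change. In the alkene `[CH2:7]=[C:4](C)C`, the double bond joins C4 and C7. C7 is a methylene end with two hydrogens, whereas C4 carries both methyl groups and no hydrogen. Two bonds form in this step: C6-C7 joins the methylene carbon of the nitrone to the methylene end of the alkene, and O9-C4 joins the oxygen to the carbon bearing the methyl groups. C6-N8 drops to a single bond, and C7-C4 drops to a single bond. N8-O9 is drawn as a single bond on both sides of the reaction. At the saddle point the reacting atoms form a ring of five atoms. The product `C=CC[N:8]1[CH2:6][CH2:7][C:4](C)(C)[O:9]1` contains a new five-membered ring with nitrogen and oxygen as neighbours; it carries no formal charges, N8 keeps the allyl group, and C4 now bears O9 beside its two methyl groups.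

Electronic energies in the gas phase, barriers from the separated molecules; both levels on geometries from B3LYP-D3(BJ)/def2-SVP. This step's barrier reads 12.9 kcal/mol at M06-2X/def2-TZVP and 12.1 kcal/mol at ωB97M-V/def2-TZVP, a move by -0.8 kcal/mol. For that change the class's median is -0.7 kcal/mol over 299 steps computed alike; eight of ten lie between -1.3 kcal/mol and -0.2 kcal/mol; this step lies inside that span. The barrier at M06-2X/def2-TZVP with the class's median added came within 0.6 kcal/mol of the barrier at ωB97M-V/def2-TZVP in eight of ten or more of these steps: allow for as much on a next step of the class. This step's own sum, 12.2 kcal/mol, misses its barrier at ωB97M-V/def2-TZVP by 0.1 kcal/mol: within the allowance.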